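The ring to look at is the ring of the reacting atoms at the saddle point of `CC(=O)/[CH:5]=[CH:3]/[CH:6]=[CH2:1].CCC[CH:4]=[O:7]>>CCC[C@@H:4]1[CH2:1][CH:6]=[CH:3][C@@H:5](C(C)=O)[O:7]1`: six atoms, in the sequence C1, C6, C3, C5, O7, C4. As drawn, from left to right, this step is a hetero-Diels-Alder reaction of a diene with a heterodienophile. What has to be known before any energy is which bonds are at stake, and the drawing tells that.

On the left, `[CH2:1]=[CH:6]/[CH:3]=[CH:5]/C(C)=O` is an open chain. C1 is a methylene end, doubly bonded to C6; C6 is joined to C3; C3 is doubly bonded to C5, and C5 carries the non-reacting carbonyl group. The partner `CCC[CH:4]=[O:7]` brings C4, doubly bonded to O7 and carrying the propyl group. Two bonds form, C1-C4 and C5-O7, and they close the ring of `CCC[C@@H:4]1[CH2:1][CH:6]=[CH:3][C@@H:5](C(C)=O)[O:7]1`. C1-C6, C3-C5 and C4-O7 drop to a single bond. C6-C3 rises to a double bond.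

A second thing has to be known: where the structures come from. The saddle point and the minima on both sides were optimised at B3LYP-D3(BJ)/def2-SVP, and that level is the geometry's own. The saddle point is exo, with propyl as the reference group, and s-cis at the carbonyl group on C5. Every other level in this account is a single point on those structures.

That leaves the open questions. How high is the barrier at the geometry's own level? How far does that number differ at a level with another basis set, and at a level with another density functional? What value does the reaction energy take at each level?

Unless something else is named, barriers are counted from the separated molecules and given in electronic energy, in the gas phase, at B3LYP-D3(BJ)/def2-SVP.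

A careful reader asks for the differences before the values, and two of the other levels differ from the geometry's own in the basis set. What does the change to the first of these do? Going from B3LYP-D3(BJ)/def2-SVP to B3LYP-D3(BJ)/6-31G(d)//B3LYP-D3(BJ)/def2-SVP, in electronic energy in the gas phase, moves the barrier, counted from the separated molecules, by 0.6 kcal/mol: the two values count as about the same. And the change to the second? Going from B3LYP-D3(BJ)/def2-SVP to B3LYP-D3(BJ)/def2-TZVP//B3LYP-D3(BJ)/def2-SVP, in electronic energy in the gas phase, raises the barrier, counted from the separated molecules, by 4.1 kcal/mol. The third level differs in the density functional and keeps the basis set of the geometry's level. What does that change do? Going from B3LYP-D3(BJ)/def2-SVP to PBE0-D3(BJ)/def2-SVP//B3LYP-D3(BJ)/def2-SVP, in electronic energy in the gas phase, lowers the barrier, counted from the separated molecules, by 1.8 kcal/mol.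

Only now come the values, in that same order of levels. Which barriers stand behind those shifts? Keeping the structures of the saddle point and of the minima on both sides as B3LYP-D3(BJ)/def2-SVP gave them, the barrier in electronic energy above the separated molecules in the gas phase is 22.9 kcal/mol at B3LYP-D3(BJ)/def2-SVP, 22.3 kcal/mol at B3LYP-D3(BJ)/6-31G(d), 27.0 kcal/mol at B3LYP-D3(BJ)/def2-TZVP and 21.1 kcal/mol at PBE0-D3(BJ)/def2-SVP.

Now the two sides of the reaction. What energy lies between them at each level? In the calculation the step comes to a -22.0 kcal/mol reaction energy at B3LYP-D3(BJ)/def2-SVP in the gas phase, in electronic energy, between the separate, relaxed molecules of the two sides. In the same order of levels, next stands a -21.3 kcal/mol reaction energy at B3LYP-D3(BJ)/6-31G(d)//B3LYP-D3(BJ)/def2-SVP in the gas phase, in electronic energy, between the separate, relaxed molecules of the two sides. Then comes a -15.1 kcal/mol reaction energy at B3LYP-D3(BJ)/def2-TZVP//B3LYP-D3(BJ)/def2-SVP in the gas phase, in electronic energy, between the separate, relaxed molecules of the two sides. The last value is a -30.6 kcal/mol reaction energy at PBE0-D3(BJ)/def2-SVP//B3LYP-D3(BJ)/def2-SVP in the gas phase, in electronic energy, between the separate, relaxed molecules of the two sides. Outside that comparison, ωB97M-V/def2-TZVP, which benchmarks usually find more accurate, gives this step a barrier of 28.1 kcal/mol and a reaction energy of -24.3 kcal/mol on the same geometries.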